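Notes to self on the nitrile oxide plus methacrolein step, `Fc1ccc([C:1]#[N+:4][O-:2])cc1.C[C:3](C=O)=[CH2:9]>>C[C@@:3]1(C=O)[C:1](c2ccc(F)cc2)=[N:4][O:2][CH2:9]1`. Start with who sits where. In `Fc1ccc([C:1]#[N+:4][O-:2])cc1` the carbon C1 carries the fluorophenyl ring and is joined to N4, which bears the formal positive charge; O2 at the end bears the negative one. In `C[C:3](C=O)=[CH2:9]` the alkene carbon C3 carries both a methyl group and the formyl group, while C9 is a plain methylene end. Two bonds form: C1-C3 is a new bond, and O2-C9 closes the ring. The triple bond C1-N4 drops to a double bond, and C3-C9 drops to a single bond. The reacting atoms form a ring of five atoms at the transition state, and the enal is s-trans there. The product `C[C@:3]1(C=O)[CH2:9][O:2][N:4]=[C:1]1c1ccc(F)cc1` has C3 as a carbon with four carbon neighbours.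

What would one say about the energies from the drawings alone? The forecaster reasoned that the aryl-bearing carbon of the dipole has to approach the alkene carbon that already carries two groups, and it reasoned that this should push the barrier somewhat above that of an unencumbered addition of this kind. The forecaster thought the formyl group would help the interaction with the alkene, so the barrier was expected to stay moderate. For the reaction energy the forecaster argued that two pi bonds are swapped for two sigma bonds, so the step should release a lot of energy. It reasoned that making the quaternary carbon and giving up the enal conjugation would take back some of that gain.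

Now the numbers, with the convention fixed up front: the level is ωB97M-V/def2-TZVP//B3LYP-D3(BJ)/def2-SVP in the gas phase and the energies are given in electronic energy, unless something else is named; a barrier is counted from the separated molecules. The saddle point comes out with a barrier of 11.8 kcal/mol in electronic energy above the separated molecules at ωB97M-V/def2-TZVP//B3LYP-D3(BJ)/def2-SVP in the gas phase. On the height of that climb, the blind forecast of 15.0 kcal/mol for the barrier in electronic energy above the separated molecules at ωB97M-V/def2-TZVP//B3LYP-D3(BJ)/def2-SVP in the gas phase came out 3.2 kcal/mol too high. The product side gives a -43.5 kcal/mol reaction energy in electronic energy between the separate, relaxed molecules of the two sides at ωB97M-V/def2-TZVP//B3LYP-D3(BJ)/def2-SVP in the gas phase. The blind forecast of -42.0 kcal/mol for the reaction energy in electronic energy between the separate, relaxed molecules of the two sides at ωB97M-V/def2-TZVP//B3LYP-D3(BJ)/def2-SVP in the gas phase came out 1.5 kcal/mol too high, which counts as a hit.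

The same saddle point carries other numbers once the method changes: on the geometries optimised at B3LYP-D3(BJ)/def2-SVP, the saddle point's and those of the minima on both sides, the barrier in electronic energy above the separated molecules in the gas phase comes to 7.9 kcal/mol at B3LYP-D3(BJ)/def2-SVP, 11.6 kcal/mol at ωB97X-D/def2-SVP, 14.7 kcal/mol at ωB97X-D/def2-TZVP and 11.8 kcal/mol at ωB97M-V/def2-TZVP. Against the geometry's own method, in electronic energy in the gas phase, the change from B3LYP-D3(BJ)/def2-SVP to ωB97X-D/def2-SVP//B3LYP-D3(BJ)/def2-SVP raises the barrier, counted from the separated molecules, by 3.7 kcal/mol. With the triple-zeta basis, in electronic energy in the gas phase, the change from B3LYP-D3(BJ)/def2-SVP to ωB97X-D/def2-TZVP//B3LYP-D3(BJ)/def2-SVP raises the barrier, counted from the separated molecules, by 6.8 kcal/mol.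

Then the medium. For acetonitrile, going from the gas phase to the SMD (solvation model based on density) continuum model of acetonitrile at B3LYP-D3(BJ)/def2-SVP, in electronic energy, raises the barrier, counted from the separated molecules, by 1.9 kcal/mol. For toluene, going from the gas phase to the SMD (solvation model based on density) continuum model of toluene at B3LYP-D3(BJ)/def2-SVP, in electronic energy, raises the barrier, counted from the separated molecules, by 2.0 kcal/mol.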